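Student: How high is the barrier for this proton shift with methanol alongside, and how do the bonds look at the saddle point?

Tutor: Start with the drawn structures: `[nH:3]1[c:6](=[O:9])c2c(cc(Cl)cc2)n1C(=O)c1ccc(S(N2c3ccc(Cl)cc3CC2)(=O)=O)cc1.C[OH:7]>>c1c(C(n2c3cc(ccc3[c:6]([n:3]2)[OH:9])Cl)=O)ccc(c1)S(=O)(=O)N1CCc2cc(Cl)ccc12.C[OH:7]`. On the left, N3 carries H3 and stands in a five-membered ring beside the ring nitrogen that bears the acyl group. C6 is in the same ring and has a double bond to O9. Methanol appears on both sides, but the hydrogen on O7 differs: H7 on the left, H3 on the right. On the right, O9 carries the former H7 and N3 has lost its hydrogen. So O9-H7 and H3-O7 form, while N3-H3 and H7-O7 break. C6-O9 turns into a single bond, and N3-C6 gains double-bond character. The step is a proton shift from a nitrogen to the oxygen of the carbonyl group beside it, with methanol carrying the proton.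

Now think like someone who has only those drawings. The forecaster saw the drawings, the bonds that change, the method and what was asked, and no number. The forecaster pictured methanol as a bridge for a double proton shuttle. It reasoned that the acyl group and the chloroarene would withdraw electron density and leave the N3 proton unusually acidic. The forecaster concluded that the barrier should lie noticeably below those of simple amide and water relays. Some charge separation in the gas phase should keep it from falling further. The forecaster reasoned that H3 should run ahead onto O7 because the nitrogen proton is the acidic partner. Methanol would then take on oxonium-like character and release H7 toward O9. H7 should therefore sit near the middle between the two oxygens, slightly closer to O7. The O7 bond should be clearly stretched, and the O9 bond should be not quite formed.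

Now for the calculation. A neural network potential named OrbMol v2 yielded the energies and coordinates. The potential aims to copy ωB97M-V/def2-TZVPD. A small network taught on similar steps at the potential's target DFT level corrected each electronic energy. Barriers count from the complex of the two partners, in gas-phase electronic energy.

How high is the climb? The step comes to a barrier of 12.9 kcal/mol. The blind guess of 14.0 kcal/mol for the barrier turned out 1.1 kcal/mol too high. The step as drawn carries a reaction energy of -4.4 kcal/mol from the first minimum to the last, where the products stay together as one complex. Just one starting arrangement and conformer of the partners was followed.

Next come the geometries, and it helps to set the pictures side by side. In the reactant, the two bonds that break show N3-H3 of length 1.02 Å at the path's start and H7-O7 at 0.98 Å in the path's first minimum. In the product, the two new bonds show an O9-H7 distance of 0.99 Å at the path's end and H3-O7 at 0.97 Å at the end of the path. Between those pictures lies the saddle point. Look at the proton H3 there. It sits with N3-H3 of length 1.33 Å at the saddle and H3-O7 at 1.17 Å in the transition state.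

Wiberg bond orders were taken from GFN2-xTB. How far have the bonds changed at the saddle point? For the proton H3, the values are a bond order of 0.36 for N3-H3 in the transition structure and a bond order of 0.50 for H3-O7. For the proton H7, they are a bond order of 0.24 for O9-H7 and a bond order of 0.59 for H7-O7. The ring atoms and the oxygen show a bond order of 1.36 for N3-C6 and a bond order of 1.41 for C6-O9.

Now take H7 in lengths. The optimised structure places O9-H7 at 1.40 Å in the transition structure. The forecast of 1.26 Å for O9-H7 came out 0.14 Å too short. H3-O7 in the transition state, 1.17 Å, is shorter than O9-H7, 1.40 Å. On the methanol side of H7, the calculation puts H7-O7 at 1.09 Å in the transition structure. The guess of 1.17 Å for H7-O7 was 0.08 Å too long. Zero-point energy is missing from the electronic energies, while a hydrogen moves in this step. The saddle point lies below the separated partners.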